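Student: how close can somebody come to the transition state of this formyl shift from the drawing alone?

Let me start with what the forecaster could see and what it could not. It had the reactant `C/C(O)=C(\N)CC=O`, the product `C=C(N)[C@](C)(O)C=O`, and the list of bonds that change. It had no energy, no length and no bond order from any calculation. With labels the step is `C/[C:9](O)=[C:6](\N)[CH2:5][CH:4]=O>>C[C@@:9](O)([CH:4]=O)[C:6](N)=[CH2:5]`. The drawing tells this: C4 is the carbon of the aldehyde group, and in the reactant it hangs on the methylene carbon C5. C5 is joined to C6, which bears the amino group. C6 is doubly bonded to C9, which bears the methyl and the hydroxyl group. In the product C9-C4 forms and C5-C4 breaks. C9-C6 drops to a single bond, while C5-C6 rises to a double bond. The aldehyde carbon thus moves from one end of a chain of three carbons to the other, and the reacting atoms C4, C5, C6 and C9 close a ring of four atoms at the saddle point.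

Now the reasoning. The forecaster judged that a carbon group migrating across an allyl unit should be intrinsically difficult. It reasoned that the amino and hydroxyl groups would push charge toward the migrating aldehyde group, and that this should ease the stretching of the old bond. The forecaster argued that the bond to be given up is still a plain single bond between carbons, and that the allyl unit would have to be disrupted; the cost was expected to stay high in spite of the help. For the geometry, the forecaster pictured a shallow bridge, in which the aldehyde carbon would hang at roughly equal and clearly stretched distances from both ends. It thought that the product side would lie somewhat above the reactant, and mistakenly took this to mean that the new bond should trail the old one and should be the longer of the two, whereas by Hammond's postulate an uphill step favours a product-like saddle point with a shorter new bond. The forecaster concluded that two distances so close to each other should make a central transition state.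

Then the calculation, beginning with the geometry. The optimised saddle point has a single imaginary frequency of 652i cm-1, and the new contact in it appears as C9-C4 measuring 1.76 Å at the transition state. On that distance, the forecast of 2.15 Å for C9-C4 is 0.39 Å longer than the calculated value. The old bond starts from C5-C4 measuring 1.51 Å at the reactant end of the path. At the top of the path the structure shows C5-C4 measuring 1.79 Å at the transition state. The forecast of 2.05 Å for C5-C4 is 0.26 Å longer than the calculated value.

How far have the two bonds come by then? A word on the bookkeeping is needed here: the charges are IAO charges and the bond orders are of Wiberg's kind, in the IAO basis, at B3LYP-D3(BJ)/def2-SVP. By that count C9-C4 has made 69% of its change in bond order at the transition state, and C5-C4 has made 35% of its change in bond order. On this measure, the guess that the new bond would trail the old one does not hold. For the pair, the two forming and breaking bonds have made 52% of their change in bond order on average. As to where the saddle point lies on the path, the blind forecast that the transition state would be central holds: the saddle point is central.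

What remains is the height. The convention comes once: unless something else is named, an energy here is an electronic energy at ωB97M-V/def2-TZVP on geometries from B3LYP-D3(BJ)/def2-SVP in the gas phase, and a barrier is counted from the minimum at the reactant end of the path. The two ends of the path are separated by a -1.4 kcal/mol reaction energy in electronic energy between the minima at the two ends of the path at ωB97M-V/def2-TZVP//B3LYP-D3(BJ)/def2-SVP in the gas phase. The climb to the four-membered arrangement comes out as a 41.1 kcal/mol barrier in electronic energy above the minimum at the reactant end of the path at ωB97M-V/def2-TZVP//B3LYP-D3(BJ)/def2-SVP in the gas phase. For this last item, the blind forecast of 38.0 kcal/mol for the barrier in electronic energy above the minimum at the reactant end of the path at ωB97M-V/def2-TZVP//B3LYP-D3(BJ)/def2-SVP in the gas phase lies 3.1 kcal/mol under the calculated value.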